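Question: for the step `[H]/[N:2]=[N:1]/[C:4](N)(O)[CH:6]=O>>N/[C:4](O)=[N:1]/[NH:2][CH:6]=O`, how high is the barrier at each of the levels applied to the same set of optimised geometries, and by how much does each differ from the level of the geometries?

Answer. At the saddle point the reacting atoms N2, N1, C4 and C6 form a ring of four atoms. In the reactant `[H]/[N:2]=[N:1]/[C:4](N)(O)[CH:6]=O`, C4 carries an amino group, a hydroxyl group, the formyl carbon C6 and the nitrogen N1, and N1 is doubly bonded to N2, which bears one hydrogen. In the product `N/[C:4](O)=[N:1]/[NH:2][CH:6]=O`, the formyl group stands on N2. Reading one structure against the other, N2-C6 forms and C4-C6 breaks. C4-N1 rises to a double bond, and N2-N1 drops to a single bond. The formyl group thus passes from C4 to N2 across the atom N1 that lies between them.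

The saddle point and the minima on both sides were optimised at B3LYP-D3(BJ)/def2-SVP in the gas phase; every other level enters as a single point on those structures. What is open is this: how high is the barrier at the level of the geometries, what do the other three levels give for it, and how much energy does the step release at each of them?

A convention comes before the energies: unless something else is named, an energy here is an electronic energy at B3LYP-D3(BJ)/def2-SVP in the gas phase, and a barrier is counted from the minimum at the reactant end of the path.

For the barriers, on the geometries optimised at B3LYP-D3(BJ)/def2-SVP, the saddle point's and those of the minima on both sides, the barrier in electronic energy above the minimum at the reactant end of the path in the gas phase comes to 34.1 kcal/mol at B3LYP-D3(BJ)/def2-SVP, 33.8 kcal/mol at B3LYP/def2-SVP, 40.0 kcal/mol at M06-2X/def2-TZVP and 39.8 kcal/mol at ωB97M-V/def2-TZVP.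

The reaction energies come next, in the same order of levels. At the level of the geometries the step has a reaction energy in electronic energy between the minima at the two ends of the path at B3LYP-D3(BJ)/def2-SVP in the gas phase that comes to -38.3 kcal/mol. The single point that leaves the dispersion term out yields a reaction energy in electronic energy between the minima at the two ends of the path at B3LYP/def2-SVP//B3LYP-D3(BJ)/def2-SVP in the gas phase that comes to -39.3 kcal/mol. Then comes a reaction energy in electronic energy between the minima at the two ends of the path at M06-2X/def2-TZVP//B3LYP-D3(BJ)/def2-SVP in the gas phase that comes to -34.8 kcal/mol. The fourth level returns a reaction energy in electronic energy between the minima at the two ends of the path at ωB97M-V/def2-TZVP//B3LYP-D3(BJ)/def2-SVP in the gas phase that comes to -33.2 kcal/mol.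

Now the shifts of the barrier against the level of the geometries. To begin, in electronic energy in the gas phase, the change from B3LYP-D3(BJ)/def2-SVP to B3LYP/def2-SVP//B3LYP-D3(BJ)/def2-SVP moves the barrier, counted from the minimum at the reactant end of the path, by 0.3 kcal/mol, which counts as about the same. Next, in electronic energy in the gas phase, the change from B3LYP-D3(BJ)/def2-SVP to M06-2X/def2-TZVP//B3LYP-D3(BJ)/def2-SVP raises the barrier, counted from the minimum at the reactant end of the path, by 6.0 kcal/mol. Finally, in electronic energy in the gas phase, the change from B3LYP-D3(BJ)/def2-SVP to ωB97M-V/def2-TZVP//B3LYP-D3(BJ)/def2-SVP raises the barrier, counted from the minimum at the reactant end of the path, by 5.8 kcal/mol.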